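A: The forecaster saw the structures and the bonds that change, and it saw no number of the calculation.

B: Then show me what it saw.

A: This is the step: `N(C(N(Cc1ccccc1)Cc1ccccc1)=O)[c:8]1[cH:4][c:6](Cl)ccc1C.[CH3:2]>>CC1=CC=[C:6](Cl)[C@@H:4]([C:8]1NC(=O)N(Cc1ccccc1)Cc1ccccc1)[CH3:2]`. In kind, the step is an addition of a small carbon radical to a carbon of a six-membered aromatic ring.

B: What can anyone read off the drawing?

A: C4 carries a hydrogen and lies between C6, which bears the chlorine, and C8, which bears the urea nitrogen. C4-C2 forms. In the drawn product C4 carries the hydrogen and the new methyl group, and C4-C8 and C6-C4 are single bonds.

B: What did the forecaster make of that balance?

A: The forecaster reasoned that the addition would cost aromatic stabilisation and gain a new carbon-carbon sigma bond. It expected a clearly exothermic step with an early transition state.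

B: Would this site help?

A: The forecaster reasoned that the unpaired electron would spread mainly over C6, C8 and the ring carbon para to C4. It expected the nitrogen lone pair to stabilise spin at C8, and it expected the chlorine to help a little at C6. The forecaster reasoned that an early transition state would capture only part of that help. The barrier should then sit only slightly below that for plain benzene.

B: Anything else in its estimate?

A: Polar effects should be small for a fairly neutral radical. It expected some dispersion attraction from the large substrate, and it reasoned that this would lower the electronic barrier a little. The forming bond should look like that of an early methyl addition to an arene.

B: On what footing do the numbers stand?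

A: For everything below, gas-phase electronic energy is meant, measured from the separate molecules. The energies and coordinates stem from the neural network potential OrbMol v2.

B: What separates the two sides?

A: The step has a -20.0 kcal/mol reaction energy between the separated, relaxed molecules of both sides.

B: And how high is the climb?

A: The calculation returns a barrier that comes to 6.4 kcal/mol. The blind guess of 7.5 kcal/mol for the barrier came out 1.1 kcal/mol too high. The path started from a single initial conformer.

B: What do the two ring bonds at C4 look like?

A: The optimised structures have a C4-C8 separation of 1.39 Å in the path's first minimum, C4-C8 measuring 1.42 Å at the saddle point and C4-C8 measuring 1.51 Å at the product end of the path. They also have a C6-C4 separation of 1.38 Å at the reactant end, C6-C4 measuring 1.41 Å at the saddle point and C6-C4 measuring 1.50 Å at the end of the path.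

B: And the new bond?

A: The computed structures give C4-C2 at 1.55 Å in the path's last minimum and C4-C2 measuring 2.18 Å in the transition structure. The guess of 2.27 Å for C4-C2 proved 0.09 Å too long. The potential was fitted to ωB97M-V with def2-TZVPD. A fit to DFT on similar steps raised the energy of the separated reactants by four tenths of a kcal/mol.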